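Follow the step `Clc1cccc([N:8]=[N+:4]=[N-:2])c1.C[C:6](C)=[CH:7]CC#N>>C[C:6]1(C)[N:2]=[N:4][N:8](c2cccc(Cl)c2)[C@@H:7]1CC#N` along its path from the reactant end to the product end, and state where its transition state lies and how high it stands.

The ring of atoms in which the bonds change has five members: N8, N4 and N2 from the azide `Clc1cccc([N:8]=[N+:4]=[N-:2])c1`, and C7 and C6 from the alkene `C[C:6](C)=[CH:7]CC#N`. N8 is the azide nitrogen that carries the benzene ring with its chlorine, N4 is the central nitrogen with the formal positive charge, and N2 is the terminal nitrogen with the formal negative charge. C6 carries two methyl groups; C7 carries one hydrogen and a methylene group linked to the cyano group. Two bonds form: N8-C7 and N2-C6. In the product `C[C:6]1(C)[N:2]=[N:4][N:8](c2cccc(Cl)c2)[C@@H:7]1CC#N` the new ring runs from N8 through N4, N2, C6 and C7 and back to N8. N8-N4 drops to a single bond, and C7-C6 drops to a single bond as well. The two formal charges of the azide are gone in the product, where N2 and N4 are joined by a double bond. C7 is a stereocentre as drawn, and C6 keeps its two methyl groups.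

The step drawn here, read from left to right, is a 1,3-dipolar cycloaddition of an azide to an alkene.

Three questions remain open: where the transition state lies on the path, how far the bond changes have come there, and how high it stands.

Here the level is B3LYP-D3(BJ)/def2-SVP in the gas phase, energies are told in electronic energy and a barrier is measured from the complex of the two partners, save where something else is named. The bond orders are of Wiberg's kind, in the IAO basis.

Where on the path does the transition state lie? The transition state lies at 42% of the stretch of the path in which the bonds change. How far have the bond changes come at the transition state? Judged by how far the bond changes have come at the transition state, 35% on average (under 40% early, over 60% late), the transition state is early; the per cent of the stretch says where it lies on the way, which is another measure. How high does the transition state stand? The climb comes out as a 22.4 kcal/mol barrier at B3LYP-D3(BJ)/def2-SVP in the gas phase, in electronic energy, above the complex of the two partners. Beside it stands a 27.2 kcal/mol barrier at ωB97M-V/def2-TZVP//B3LYP-D3(BJ)/def2-SVP in the gas phase, in electronic energy, above the complex of the two partners. The path runs in one stage.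

The atoms to watch along the path are N8 and C7, and N2 and C6. The point at 49% of the stretch of the path in which the bonds change has an electronic energy at B3LYP-D3(BJ)/def2-SVP in the gas phase of 21.9 kcal/mol above the complex of the two partners, with 2.12 Å for N8-C7 (bond order 0.39), 2.02 Å for N2-C6 (0.45). Then the point at 99% of that stretch has an energy of -8.4 kcal/mol, with 1.61 Å for N8-C7 (bond order 0.89), 1.54 Å for N2-C6 (0.93).

The point at 99% of that stretch is not the path's end: its energy stands 10.7 kcal/mol above the minimum at the product end of the path. The calculation gives a reaction energy of -19.1 kcal/mol at B3LYP-D3(BJ)/def2-SVP in the gas phase, in electronic energy, between the minima at the two ends of the path.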